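Notes to self on the hydride step, to reread later. Start with the drawing: `CC[C:6](CC)=[N+:1](C)[BH-:3](C)C>>CC[CH:6](CC)[N:1](C)[B:3](C)C`. On the left, C6 carries two ethyl groups and is double-bonded to N1. N1 bears a methyl group and a formal plus charge, and it is also bonded to B3. B3 bears two methyl groups, the hydrogen H3 and a formal minus charge. B3 and C6 are both bonded to N1, so the hydrogen only has to pass between two neighbours of the same nitrogen. On the right, the former H3 sits on C6, which keeps both ethyl groups, and the formal charges are gone. Reading across, H3-C6 forms, B3-H3 breaks and C6-N1 drops to a single bond.

As drawn, from left to right, this step is a hydride shift from boron to carbon in the Lewis adduct of a borane and an imine. The step starts from the Lewis adduct of the borane and the imine, and the B-N bond stays; the saddle point and the path are computed here for that adduct alone, in the gas phase.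

The geometries come from B3LYP-D3(BJ)/def2-SVP: the saddle point and the minima on both sides were optimised there, and every other level here is a single point on those structures. Two questions stay open. How high does the saddle point lie above the adduct, and how far apart are the numbers from level to level? What follows is electronic energy at B3LYP-D3(BJ)/def2-SVP in the gas phase, with each barrier counted from the reactant at its lowest located minimum, wherever nothing else is named.

I take the other levels by name: the one whose name starts like the geometry's own, then the pair that share a name up to the basis set, then the remaining one. What does each of them do to the barrier? For the opening level of that list, from B3LYP-D3(BJ)/def2-SVP to B3LYP/6-31G(d)//B3LYP-D3(BJ)/def2-SVP the barrier, counted from the reactant at its lowest located minimum, rises by 1.7 kcal/mol; both barriers are in electronic energy in the gas phase. Turning to the pair, from B3LYP-D3(BJ)/def2-SVP to M06-2X/6-311+G(d,p)//B3LYP-D3(BJ)/def2-SVP the barrier, counted from the reactant at its lowest located minimum, moves by 0.1 kcal/mol: the two values count as about the same; both barriers are in electronic energy in the gas phase. With the second basis set of the pair, from B3LYP-D3(BJ)/def2-SVP to M06-2X/def2-TZVP//B3LYP-D3(BJ)/def2-SVP the barrier, counted from the reactant at its lowest located minimum, moves by 0.2 kcal/mol: the two values count as about the same; both barriers are in electronic energy in the gas phase. For the remaining level, from B3LYP-D3(BJ)/def2-SVP to ωB97X-D/def2-SVP//B3LYP-D3(BJ)/def2-SVP the barrier, counted from the reactant at its lowest located minimum, moves by 0.6 kcal/mol: the two values count as about the same; both barriers are in electronic energy in the gas phase.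

Now the barriers themselves, with the levels in the same order, starting from the geometry's own. One set of structures, the saddle point and the minima on both sides as optimised at B3LYP-D3(BJ)/def2-SVP, gives a barrier in electronic energy above the reactant at its lowest located minimum in the gas phase of 26.2 kcal/mol at B3LYP-D3(BJ)/def2-SVP, 27.9 kcal/mol at B3LYP/6-31G(d), 26.3 kcal/mol at M06-2X/6-311+G(d,p), 26.4 kcal/mol at M06-2X/def2-TZVP and 25.6 kcal/mol at ωB97X-D/def2-SVP.

Separate question, same order of levels: with the former H3 now on C6, where do the two ends of the path stand? The calculation has a reaction energy that comes to -29.8 kcal/mol in electronic energy between the reactant and the product, each at its lowest located minimum at B3LYP-D3(BJ)/def2-SVP in the gas phase. Next on the list stands a reaction energy that comes to -28.6 kcal/mol in electronic energy between the reactant and the product, each at its lowest located minimum at B3LYP/6-31G(d)//B3LYP-D3(BJ)/def2-SVP in the gas phase. The pair opens with a reaction energy that comes to -30.4 kcal/mol in electronic energy between the reactant and the product, each at its lowest located minimum at M06-2X/6-311+G(d,p)//B3LYP-D3(BJ)/def2-SVP in the gas phase. Its second member brings a reaction energy that comes to -29.8 kcal/mol in electronic energy between the reactant and the product, each at its lowest located minimum at M06-2X/def2-TZVP//B3LYP-D3(BJ)/def2-SVP in the gas phase. The list ends with a reaction energy that comes to -32.3 kcal/mol in electronic energy between the reactant and the product, each at its lowest located minimum at ωB97X-D/def2-SVP//B3LYP-D3(BJ)/def2-SVP in the gas phase.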